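The bonds to be made and the bonds to be taken down in order can all be read from the labelled scheme: `CC(C)(C)OC(=O)[CH:3]=[N+:6]=[N-:1].Br[C:4]#[CH:8]>>CC(C)(C)OC(=O)[C@@H:3]1[N:6]=[N:1][C:4](Br)=[CH:8]1`. The step drawn here, read from left to right, is a 1,3-dipolar cycloaddition of a diazo compound to an alkyne.

Two bonds have to be made: C3-C8 and N1-C4. Nothing is cut outright, yet C3-N6 drops to a single bond and C8-C4 drops to a double bond. N6-N1 is drawn as a double bond on both sides of the arrow.

The diazo compound `CC(C)(C)OC(=O)[CH:3]=[N+:6]=[N-:1]` is a tert-butyl ester. C3 is its diazo carbon: it carries one hydrogen and the carbonyl carbon of the ester group, and it is double-bonded to N6. N6 bears the formal plus charge, and N1, the end nitrogen, bears the formal minus charge. The ester oxygen carries the tert-butyl group, whose atoms have no labels in the scheme. The alkyne `[CH:8]#[C:4]Br` is bromoacetylene: C4 carries the bromine, C8 carries the hydrogen, and a triple bond joins them. The three-atom chain C3, N6, N1 meets the alkyne at both of its ends: C3 pairs with C8, the carbon with the hydrogen, and N1 pairs with C4, the carbon with the bromine.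

The product is a five-membered ring with both formal charges gone. C3 now bears four single bonds, to hydrogen, the ester carbon, N6 and C8, and it is a stereocentre as drawn. N1 is bonded to C4, which keeps its bromine and is double-bonded to C8, which keeps its hydrogen.

Counted from the separated molecules: electronic energies, gas phase, geometries from B3LYP-D3(BJ)/def2-SVP throughout. This step's barrier is 20.1 kcal/mol at M06-2X/def2-TZVP and 18.0 kcal/mol at ωB97M-V/def2-TZVP: it moves by -2.1 kcal/mol. Its class, 226 steps computed alike, has a median of -1.9 kcal/mol for that change, with eight of ten from -2.4 kcal/mol to -1.4 kcal/mol: this step lies inside that span. What to allow for on a next step of this class computed alike: 0.5 kcal/mol around the barrier at M06-2X/def2-TZVP with the class's median added, as in eight of ten or more of these steps. This step's own sum, 18.2 kcal/mol, misses its barrier at ωB97M-V/def2-TZVP by 0.2 kcal/mol: within the allowance.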